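`C[C:3]1(C)[N:6]=[N:4][C:1](c2ccoc2)(c2ccoc2)[S:9]1`

Two methyl groups sit on C3 and two furan rings on C1 in the reaction `C[C:3]1(C)[N:6]=[N:4][C:1](c2ccoc2)(c2ccoc2)[S:9]1>>C[C:3](C)=[S+:9][C-:1](c1ccoc1)c1ccoc1.[N:6]#[N:4]`. The step drawn here, read from left to right, is a loss of dinitrogen from a 2,5-dihydro-1,3,4-thiadiazole to a reactive thiocarbonyl ylide, which goes on to a thiirane in the Barton-Kellogg olefination. The reactant `C[C:3]1(C)[N:6]=[N:4][C:1](c2ccoc2)(c2ccoc2)[S:9]1` is a five-membered ring, read round as C3, N6, N4, C1 and S9, and it carries no formal charge. Neither ring carbon bears a hydrogen: C3 is bonded to N6, S9 and its two methyl carbons, and C1 to N4, S9 and a carbon of each furan. Each furan is attached through a ring carbon one atom removed from the ring oxygen. S9 is a divalent sulfur that bridges C1 and C3. N6 and N4 are joined by a double bond, and each has one carbon neighbour. Two bonds break in the same step, C3-N6 and N4-C1, and these are the two links between the nitrogen pair and the carbon atoms of the ring. N6 and N4 leave as dinitrogen `[N:6]#[N:4]`, in which N6-N4 rises to a triple bond. The remainder is the open-chain thiocarbonyl ylide `C[C:3](C)=[S+:9][C-:1](c1ccoc1)c1ccoc1`: C3-S9 rises to a double bond with a formal positive charge on S9, and C1, now bonded to S9 and the two furan carbons alone, bears a formal negative charge. In this class one molecule passes through the saddle point; level, geometries and harmonic frequencies: B3LYP-D3(BJ)/def2-SVP; an ideal gas, 298.15 K, 1 atm; barriers count from the reactant at its lowest located minimum. The Gibbs free energy of activation is the electronic barrier plus the changes in zero-point energy and thermal enthalpy, plus the entropy term, which is minus the temperature times the change in entropy. This step's barrier goes from 20.7 kcal/mol in electronic energy to 18.7 kcal/mol in free energy: by -2.0 kcal/mol. Over 36 counted steps of the class: a median correction of -2.4 kcal/mol, -3.5 kcal/mol to -1.8 kcal/mol for four in five; this step's correction lies inside that range. Once 2.4 kcal/mol was taken off, the electronic barrier came within the margin, 1.1 kcal/mol, of the barrier in free energy in at least four of five counted steps; estimate a further step likewise. Checked on this step itself: 18.3 kcal/mol from the rule, 18.7 kcal/mol from the calculation, a distance of 0.4 kcal/mol, inside the margin.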